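Take nothing on trust, and start with the bonds that have to be made and broken in `c1ccc(C[C:4](=[O:1])[N-:7][N+:5]#[C:6]c2ccccc2)cc1>>c1ccc(C[c:4]2[o:1][c:6](-c3ccccc3)[n:5][n:7]2)cc1`. As drawn, from left to right, this step is a ring closure of an N-acyl nitrile imine to a 1,3,4-oxadiazole. C6-O1 forms, and no bond breaks as drawn. C4-O1 drops to a single bond. N7-C4 rises to a double bond. C6-N5 is drawn triple on the left and double on the right.

Check the labels against the drawing. On the left, O1 is the carbonyl oxygen on C4, and C4 carries the benzyl group and is bonded to N7. N7 bears the negative charge and is bonded to N5, which bears the positive charge, and C6 carries the phenyl group. The atoms O1, C4, N7, N5 and C6 stand in an open chain, with O1 at one end and C6 at the other. The new bond joins those two ends, so a ring closes. The right-hand structure has a five-membered ring and no formal charge on any atom. In that ring O1 stands between C4 and C6, and N5 and N7 are neighbours. The benzyl group stays on C4 and the phenyl group stays on C6.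

That much is bookkeeping, and a drawing carries no energies. For those, a calculation has to speak. The level is B3LYP-D3(BJ)/def2-SVP in the gas phase and the energies are given in electronic energy, unless something else is named; a barrier is counted from the minimum at the reactant end of the path. The charges are IAO charges and the bond orders are of Wiberg's kind, in the IAO basis.

Start with the bond that has to form. How long is C6-O1 at the opening of the stretch, and what bond order does it carry? 2% into the stretch of the path in which the bonds change, the electronic energy at B3LYP-D3(BJ)/def2-SVP in the gas phase stands at 5.2 kcal/mol above the minimum at the reactant end of the path; C6-O1 is 2.57 Å long (bond order 0.10).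

Where does the transition state lie? The transition state lies at 27% of the stretch of the path in which the bonds change. And how far have the bond changes come at that place? Judged by how far the bond changes have come, the transition state is early. Along the path the bonds change in one stage.

At what point of the stretch does the change in C6-O1 reach its midpoint? C6-O1 is half changed at 62% of the stretch of the path in which the bonds change.

How high is the barrier of this step? The calculation finds a barrier in electronic energy above the minimum at the reactant end of the path at B3LYP-D3(BJ)/def2-SVP in the gas phase that comes to 6.3 kcal/mol. Beside it stands a barrier in electronic energy above the minimum at the reactant end of the path at ωB97M-V/def2-TZVP//B3LYP-D3(BJ)/def2-SVP in the gas phase that comes to 4.8 kcal/mol.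

Now back to the atoms at the transition state itself: how long is C6-O1 there, and what is its bond order? 27% into the stretch of the path in which the bonds change, the electronic energy at B3LYP-D3(BJ)/def2-SVP in the gas phase stands at 6.3 kcal/mol above the minimum at the reactant end of the path; C6-O1 is 2.33 Å long (bond order 0.21).

The point at 27% of that stretch is not the path's end: its energy stands 38.5 kcal/mol above the minimum at the product end of the path. For the step as a whole there is a reaction energy in electronic energy between the minima at the two ends of the path at B3LYP-D3(BJ)/def2-SVP in the gas phase that comes to -32.2 kcal/mol. B3LYP-D3(BJ)/def2-SVP puts this step's reaction energy too high: on the same geometries ωB97M-V/def2-TZVP gives -41.3 kcal/mol.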